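Which bonds change in the step `C[C:7]([CH3:10])=[CH:9][N-:8][N+:1]#[C:2]C1CCC1>>C[C:7](=[CH2:10])/[CH:9]=[N:8]\[N:1]=[CH:2]\C1CCC1`, what does its transition state look like, and how high is its barrier?

H10-C10 has to break and H10-C2 has to form, so H10 leaves the methyl carbon C10 and ends on the nitrile carbon C2. That pair is the whole list of bonds made and broken as drawn, but the chain between C10 and C2 has to be rewritten as well. C10-C7 rises to a double bond, C7-C9 drops to a single bond, and C9-N8 rises to a double bond. N1-C2 is drawn triple on the left and double on the right, and N8-N1 is drawn single on both sides. The formal charges of the left-hand structure, minus on N8 and plus on N1, are gone on the right. C7 also carries a second methyl group, and C2 carries a cyclobutyl group; neither of these takes part in the drawn changes.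

As drawn, from left to right, this step is a [1,6] shift of hydrogen from a methyl group, cis to the dipole on the far carbon of the vinyl group, to the nitrile carbon of an N-vinyl nitrile imine, giving an azine. This shift is one of two rival steps of this nitrile imine, and this calculation does not show it to beat the other, ring closure to a 4H-pyrazole.

To follow these bonds along the path, note that the bond orders are of Wiberg's kind, in the IAO basis and the charges are IAO charges, at B3LYP-D3(BJ)/def2-SVP. How long are the two bonds to H10 at the saddle point, and how far has each come? The optimised structure has lengths of 1.37 Å for H10-C2 and 1.35 Å for H10-C10 at the transition state. For comparison, the ends of the path have H10-C10 measuring 1.10 Å at the reactant end of the path and H10-C2 measuring 1.10 Å at the product end of the path. In bond order, the saddle point carries an H10-C2 bond order of 0.44 at the transition state and an H10-C10 bond order of 0.49. H10-C2 has covered 47% of the way to its product bond order, and H10-C10 has covered 49% of the way to its product bond order. H10-C10 and H10-C2 are about equally far along at the transition state. On average the two forming and breaking bonds stand at 48% of their change in bond order at the transition state, and the calculation assigns a synchronicity of 0.98 at the transition state.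

What has happened along the chain at this point? Here the saddle point carries a C10-C7 bond order of 1.28 at the transition state, a C7-C9 bond order of 1.48 and a C9-N8 bond order of 1.33. Towards the nitrile carbon, it has an N8-N1 bond order of 1.37 and an N1-C2 bond order of 1.94.

How much charge does the migrating atom carry? The calculation places 0.13 e on H10 at the reactant end of the path, then 0.12 e on H10 at the transition state.

Where does this structure lie between reactant and product? The transition state is central, and the path has a single stage.

How high is the climb, and where does the step end? For the energies, unless something else is named, barriers are counted from the reactant at its lowest located minimum and given in electronic energy, in the gas phase, at ωB97M-V/def2-TZVP//B3LYP-D3(BJ)/def2-SVP. The calculation gives a barrier of 27.3 kcal/mol at ωB97M-V/def2-TZVP//B3LYP-D3(BJ)/def2-SVP in the gas phase, in electronic energy, above the reactant at its lowest located minimum. The step ends with a -23.8 kcal/mol reaction energy at ωB97M-V/def2-TZVP//B3LYP-D3(BJ)/def2-SVP in the gas phase, in electronic energy, between the reactant and the product, each at its lowest located minimum.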